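Begin with what the structures carry. In `C[CH:4]=[C:3]=O` a methyl group and a hydrogen sit on C4, and the neighbouring C3 bears a terminal oxygen through a double bond. In `FC(F)(F)[CH:5]=[O:6]` a trifluoromethyl group and a hydrogen sit on C5, which is doubly bonded to O6.

The product, `C[C@@H:4]1[C:3](=O)[O:6][C@H:5]1C(F)(F)F`, is a four-membered ring. On the way to it C4-C5 forms and C3-O6 forms, while C4-C3 drops to a single bond and C5-O6 drops to a single bond. How high is the saddle point between these structures? From where is that height counted? And what becomes of the number when the level of theory or the surroundings change?

Take the height first. The level is ωB97M-V/def2-TZVP//B3LYP-D3(BJ)/def2-SVP in the gas phase and the energies are given in electronic energy, unless something else is named; a barrier is counted from the separated molecules. The step has a barrier of 17.9 kcal/mol in electronic energy above the separated molecules at ωB97M-V/def2-TZVP//B3LYP-D3(BJ)/def2-SVP in the gas phase.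

What becomes of the number when the count starts elsewhere? The same saddle point shows a barrier of 21.7 kcal/mol in electronic energy above the complex of the two partners at ωB97M-V/def2-TZVP//B3LYP-D3(BJ)/def2-SVP in the gas phase.

How far apart do the two starting points lie at the level that supplied the geometries? Counted from the complex of the two partners the barrier in electronic energy at B3LYP-D3(BJ)/def2-SVP in the gas phase is 6.2 kcal/mol higher than counted from the separated molecules. Keep basis-set superposition in mind: with a double-zeta basis, partners that sit close use each other's basis functions, so the complex and the saddle point both come out a few kcal/mol too low relative to the separated molecules.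

Now let the structures stand and change the method alone. What does each level give for the same saddle point? Keeping the structures of the saddle point and of the minima on both sides as B3LYP-D3(BJ)/def2-SVP gave them, the barrier in electronic energy above the separated molecules in the gas phase is 15.5 kcal/mol at B3LYP-D3(BJ)/def2-SVP, 18.1 kcal/mol at B3LYP-D3(BJ)/def2-TZVP, 18.1 kcal/mol at ωB97X-D/def2-SVP and 17.9 kcal/mol at ωB97M-V/def2-TZVP.

Two of these values can also be read as shifts against the level of the geometries. Set against B3LYP-D3(BJ)/def2-SVP, B3LYP-D3(BJ)/def2-TZVP//B3LYP-D3(BJ)/def2-SVP raises the barrier, counted from the separated molecules, by 2.7 kcal/mol, both in electronic energy in the gas phase. Likewise, set against B3LYP-D3(BJ)/def2-SVP, ωB97X-D/def2-SVP//B3LYP-D3(BJ)/def2-SVP raises the barrier, counted from the separated molecules, by 2.6 kcal/mol, both in electronic energy in the gas phase.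

What remains is the surroundings. What does a continuum around the molecules do to the count? Each of two solvents comes here with two models. With the first solvent, going from the gas phase to a conductor-like polarizable continuum model of acetonitrile at B3LYP-D3(BJ)/def2-SVP, in electronic energy, moves the barrier, counted from the separated molecules, by 0.6 kcal/mol, which counts as about the same, and going from the gas phase to the SMD (solvation model based on density) continuum model of acetonitrile at B3LYP-D3(BJ)/def2-SVP, in electronic energy, moves the barrier, counted from the separated molecules, by 0.8 kcal/mol, which counts as about the same. With the second solvent, going from the gas phase to a conductor-like polarizable continuum model of toluene at B3LYP-D3(BJ)/def2-SVP, in electronic energy, moves the barrier, counted from the separated molecules, by 0.3 kcal/mol, which counts as about the same, and going from the gas phase to the SMD (solvation model based on density) continuum model of toluene at B3LYP-D3(BJ)/def2-SVP, in electronic energy, moves the barrier, counted from the separated molecules, by 0.2 kcal/mol, which counts as about the same.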